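Start with the bonds to be made and broken, and read them from the reaction as drawn: `C/[N+:8]([CH2-:5])=[CH:3]/C#N.CN(C)[CH:7]=[CH2:1]>>CN(C)[C@@H:7]1[CH2:5][N:8](C)[C@@H:3](C#N)[CH2:1]1`. As drawn, from left to right, this step is a 1,3-dipolar cycloaddition of an azomethine ylide to an alkene. Take the left-hand molecule, the ylide. What do you find at its reacting ends? C5 is a methylene carbon with a formal negative charge, bonded to N8. N8 carries the formal positive charge and a methyl group, and it is double-bonded to C3. C3 is the other reacting end: it holds one hydrogen and the cyano group. Now the alkene. What sits on its two carbons? C7 holds one hydrogen and the dimethylamino group, and C1 is an unsubstituted methylene end, joined to C7 by the double bond. Which atom meets which? You pair the cyano-bearing end of the ylide with the methylene end of the alkene, and the methylene end of the ylide with the amino-bearing carbon. C3-C1 forms, C5-C7 forms, and C1-C7 drops to a single bond. No bond breaks outright: all the atoms you started with end up in one molecule. What is new in the product? A five-membered ring of four carbons and one nitrogen, closed through the two new bonds. N8 is now a neutral amine nitrogen that keeps its methyl group, its double bond to C3 gone. C3 keeps the cyano group and C7 the dimethylamino group, each carbon a stereocentre as drawn, and C1 and C5 are ring methylene carbons. Electronic energies in the gas phase, barriers from the separated molecules; both levels on geometries from B3LYP-D3(BJ)/def2-SVP. The transition state computed for this step is the endo one. At B3LYP/def2-SVP this step's barrier is 15.8 kcal/mol, at B3LYP-D3(BJ)/def2-SVP 6.1 kcal/mol: a move by -9.7 kcal/mol. The class's own record, 61 steps computed alike: a median move of -9.1 kcal/mol, eight of ten from -10.1 kcal/mol to -7.9 kcal/mol: this step lies inside that span. In eight of ten or more of these steps the class's median, added to the barrier at B3LYP/def2-SVP, gave the barrier at B3LYP-D3(BJ)/def2-SVP to within 1.2 kcal/mol: on a next step of the class computed alike allow for that much. On this step itself 15.8 kcal/mol with the median added gives 6.7 kcal/mol, 0.6 kcal/mol from the 6.1 kcal/mol at B3LYP-D3(BJ)/def2-SVP: within that allowance; with nothing added the two barriers lie 9.7 kcal/mol apart; this step is one of the 61 steps counted.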